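For the acetoxymethyl member the reaction as drawn is `[CH:3]#[N+:9][NH-:5].CC(=O)OC[C:6]1=[CH:2]CCCC1>>CC(=O)OC[C@:6]12CCCC[C@H:2]1[CH:3]=[N:9][NH:5]2`. The dipole `[CH:3]#[N+:9][NH-:5]` is the same in both members, with a hydrogen on C3 and a hydrogen on N5. Its partner is a six-membered carbocycle with one ring double bond, between C2 and C6. C2 carries one hydrogen, and C6 carries the group that varies. In `CC(=O)OC[C:6]1=[CH:2]CCCC1` that group is acetoxymethyl, with a saturated carbon between the ring and the oxygen. In `CCOC(=O)[C:6]1=[CH:2]CCCC1` it is ethoxycarbonyl, with the carbonyl carbon bonded straight to C6. Two bonds form, C3-C2 and N5-C6, and a five-membered ring closes onto the carbocycle. The group that varies stands on an atom that gains a bond.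

What should that change do to the barrier? The forecaster reasoned that the dipole would react through its filled orbital and would want an alkene with a low-lying empty orbital. It reasoned that the saturated carbon would insulate the double bond from the acetoxymethyl group. The forecaster thought that this alkene would behave like a plain alkyl-substituted one and would be a poor match for the dipole. The ethoxycarbonyl group should be conjugated with the double bond and should withdraw electron density. It should also lower the empty orbital. The forecaster expected the ethoxycarbonyl member to have the lower barrier and guessed a size for the gap.

What follows is electronic energy at ωB97M-V/def2-TZVP on geometries from B3LYP-D3(BJ)/def2-SVP in the gas phase, with each barrier counted from the separated molecules, wherever nothing else is named. On the direction of the effect, the blind forecast that the ethoxycarbonyl member would have the lower barrier holds: the barrier in electronic energy above the separated molecules at ωB97M-V/def2-TZVP//B3LYP-D3(BJ)/def2-SVP in the gas phase for the acetoxymethyl member, 9.1 kcal/mol, is higher than that for the ethoxycarbonyl member, 7.1 kcal/mol. The blind forecast of 3.0 kcal/mol for the gap by which the ethoxycarbonyl member would lie below the other, both barriers taken in electronic energy above the separated molecules at ωB97M-V/def2-TZVP//B3LYP-D3(BJ)/def2-SVP in the gas phase, came out 1.0 kcal/mol too large, which counts as a hit.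

Between the two members, in the calculation, the barrier in electronic energy above the separated molecules at ωB97M-V/def2-TZVP//B3LYP-D3(BJ)/def2-SVP in the gas phase of the ethoxycarbonyl member lies 2.0 kcal/mol below that of the acetoxymethyl member.

What do the two transition states look like? In each, the reacting atoms form a ring of five atoms, and in the ethoxycarbonyl member the carbonyl group on C6 is s-cis. The group that varies stands on C6. The bond to look at next is N5-C6. In the optimised structures, N5-C6 at the transition state of the acetoxymethyl member, 2.37 Å, is shorter than that bond at the transition state of the ethoxycarbonyl member, 2.50 Å. By bond order is meant the Wiberg bond order in the IAO basis, at B3LYP-D3(BJ)/def2-SVP. How far has that bond come? The share of its change in bond order that N5-C6 has made at the transition state of the acetoxymethyl member, 24%, is larger than that at the transition state of the ethoxycarbonyl member, 18%.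

The other new bond closes at C2, the far end of the old double bond. At that atom, C3-C2 at the transition state of the ethoxycarbonyl member, 2.19 Å, is shorter than that bond at the transition state of the acetoxymethyl member, 2.27 Å. By bond order, the share of its change in bond order that C3-C2 has made at the transition state of the acetoxymethyl member, 30%, and that at the transition state of the ethoxycarbonyl member, 32%, are about the same. Along the path, the transition state is early in both members.

Where does the step end? The products are the fused rings `CC(=O)OC[C@]12CCCC[C@H]1C=NN2` and `CCOC(=O)[C@@]12CCCC[C@@H]1C=NN2`, and the reaction energy in electronic energy between the separate, relaxed molecules of the two sides at ωB97M-V/def2-TZVP//B3LYP-D3(BJ)/def2-SVP in the gas phase for the acetoxymethyl member, -68.2 kcal/mol, is lower than that for the ethoxycarbonyl member, -66.0 kcal/mol.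

Does the C3-C2 distance at the transition state go along with the barrier here?

In this pair the lower barrier in electronic energy above the separated molecules at ωB97M-V/def2-TZVP//B3LYP-D3(BJ)/def2-SVP in the gas phase goes with the shorter C3-C2 distance at the transition state.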